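What is the barrier of the step below, and which different numbers can be quoted for one and the same saddle point?

In `CN(C)[C:8](=[CH2:5])[CH2:7][Se@:2](C)=[O:4]>>CN(C)[C:8]([CH2:5][O:4][Se:2]C)=[CH2:7]`, C8 carries the dimethylamino group and stands between two carbons: the methylene end C5, doubly bonded to it, and the methylene group C7, singly bonded to it. C7 is bonded to the selenium atom Se2, and Se2 carries a methyl group and the doubly bonded oxygen O4. C5 and O4 stand at opposite ends of the chain C5, C8, C7, Se2, O4. On the product side O4 is bonded to C5 and to Se2, Se2 keeps its methyl group, and C7 is a methylene end on C8, which still carries the dimethylamino group. Read from the two sides, C5-O4 forms and C7-Se2 breaks. C8-C7 rises to a double bond, C5-C8 drops to a single bond, and Se2-O4 drops to a single bond. At the transition state the reacting atoms form a ring of five atoms.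

As drawn, from left to right, this step is a [2,3]-sigmatropic rearrangement of an allylic sulfoxide or selenoxide (the Mislow-Evans type).

Three questions are open. How high is the barrier? From which starting point is it counted? What do other levels give for the same geometries?

A convention comes first: energies are given in electronic energy at ωB97M-V/def2-TZVP//B3LYP-D3(BJ)/def2-SVP in the gas phase, unless something else is named, and a barrier is counted from the reactant at its lowest located minimum. On that footing the calculation gives a barrier in electronic energy above the reactant at its lowest located minimum at ωB97M-V/def2-TZVP//B3LYP-D3(BJ)/def2-SVP in the gas phase that comes to 22.3 kcal/mol.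

The starting point is the next matter. The reactant at its lowest located minimum is one zero, and the minimum at the reactant end of the path is a starting point of its own. From that second zero, the same saddle point has a barrier in electronic energy above the minimum at the reactant end of the path at ωB97M-V/def2-TZVP//B3LYP-D3(BJ)/def2-SVP in the gas phase that comes to 19.3 kcal/mol.

The level of theory comes next, and the geometries stay the same throughout. The barrier in electronic energy above the reactant at its lowest located minimum in the gas phase, always with the saddle point and the minima on both sides as optimised at B3LYP-D3(BJ)/def2-SVP, comes to 13.0 kcal/mol at B3LYP-D3(BJ)/def2-SVP, 16.3 kcal/mol at B3LYP-D3(BJ)/def2-TZVP, 18.1 kcal/mol at M06-2X/6-31G(d), 19.8 kcal/mol at ωB97X-D/def2-SVP and 22.3 kcal/mol at ωB97M-V/def2-TZVP.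

Three of the other levels come with a shift against the level at which the geometries were optimised. Set against B3LYP-D3(BJ)/def2-SVP, B3LYP-D3(BJ)/def2-TZVP//B3LYP-D3(BJ)/def2-SVP raises the barrier, counted from the reactant at its lowest located minimum, by 3.3 kcal/mol, both in electronic energy in the gas phase. In the same comparison, set against B3LYP-D3(BJ)/def2-SVP, M06-2X/6-31G(d)//B3LYP-D3(BJ)/def2-SVP raises the barrier, counted from the reactant at its lowest located minimum, by 5.1 kcal/mol, both in electronic energy in the gas phase. Likewise, set against B3LYP-D3(BJ)/def2-SVP, ωB97X-D/def2-SVP//B3LYP-D3(BJ)/def2-SVP raises the barrier, counted from the reactant at its lowest located minimum, by 6.8 kcal/mol, both in electronic energy in the gas phase.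

Where does the step lead? The step has a reaction energy of -17.8 kcal/mol in electronic energy between the minima at the two ends of the path at ωB97M-V/def2-TZVP//B3LYP-D3(BJ)/def2-SVP in the gas phase. It also has a reaction energy of -21.3 kcal/mol in electronic energy between the minima at the two ends of the path at B3LYP-D3(BJ)/def2-SVP in the gas phase.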